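Which groups sit on or next to the reacting atoms? In `COC[C:1]1=[CH:6][C@@H:5](C)[N:2]=[N:4][CH2:3]1` the ring holds six atoms: C1, C6, C5, N2, N4 and C3. C1 carries a methoxymethyl group and a double bond to C6. C5 carries a methyl group and one hydrogen, and it is a stereocentre. C6 carries one hydrogen, and C3 is a ring methylene with no substituent. The two nitrogens are joined by a double bond and carry no hydrogen; N2 is bonded to C5 and N4 to C3.

What happens to this ring? As drawn, the reaction is `COC[C:1]1=[CH:6][C@@H:5](C)[N:2]=[N:4][CH2:3]1>>COC[C:1](/[CH:6]=[CH:5]/C)=[CH2:3].[N:2]#[N:4]`.

Which bonds change? Both carbon-nitrogen bonds of the ring are lost: C5-N2 breaks and C3-N4 breaks. That releases the two nitrogen atoms as `[N:2]#[N:4]`, and the drawn ring of six atoms is gone. The other four bonds keep their atoms and change order. N2-N4 rises to a triple bond. C5-C6 rises to a double bond and C1-C3 rises to a double bond, while C1-C6 drops to a single bond.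

What remains of the carbon skeleton? The product `[CH2:3]=[C:1](/[CH:6]=[CH:5]/C)COC` is an open diene with the chain C3, C1, C6, C5. C3 is now a terminal methylene. The methoxymethyl group stays on C1, an inner carbon of the diene, and the methyl group stays on C5, at its far end. The C5-C6 double bond is drawn trans, and C5 is no longer a stereocentre.

How high is the barrier for taking this ring apart?

No structure was relaxed in a solvent: each number there rests on single points at the gas-phase geometries and is set against the gas phase; energies are electronic, at B3LYP-D3(BJ)/def2-SVP, the barrier counted from the minimum at the reactant end of the path; 0.5 kcal/mol or less counts as about the same. In the calculation, the loss of `N#N` from `COCC1=C[C@@H](C)N=NC1` has a barrier of 8.4 kcal/mol in the gas phase.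

With the conductor-like model, acetonitrile raises the barrier by 2.0 kcal/mol; toluene raises it by 1.1 kcal/mol. With SMD, acetonitrile raises the barrier by 2.6 kcal/mol; toluene raises it by 1.4 kcal/mol. The two continuum models part most for acetonitrile: SMD gives a barrier 0.6 kcal/mol higher than the conductor-like model.

The charges are IAO charges. The labelled atoms are the four ring carbons C1, C3, C5 and C6 and the two ring nitrogens N2 and N4; at them C5-N2 and C3-N4 break, C5-C6 and C1-C3 rise to a double bond, N2-N4 rises to a triple bond and C1-C6 drops to a single bond. At the transition state the labelled atoms bear about as much charge, signs aside, as at the reactant end of the path. Take 100 steps computed alike whose labelled atoms bear about as much charge, signs aside, at the transition state: acetonitrile in the conductor-like model lowers the barrier in 51 of them, leaves it about the same in 33 and raises it in 16; this step is among the 16 with the higher barrier; in SMD acetonitrile raises this step's barrier.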